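`C[Si](C)(C)[N:5]=[N+:1]=[N-:4].N#C[C:7](C#N)=[CH2:2]>>C[Si](C)(C)[N:5]1[N:1]=[N:4][CH2:2][C:7]1(C#N)C#N`

`Clc1ccc([N:5]=[N+:1]=[N-:4])cc1.N#C[C:7](C#N)=[CH2:2]>>N#C[C:7]1(C#N)[N:5](c2ccc(Cl)cc2)[N:1]=[N:4][CH2:2]1`

The two reactions drawn here belong to one class: read from left to right, each is a 1,3-dipolar cycloaddition of an azide to an alkene.

The single change between the two structures is the group on N5: a silicon bearing three methyl groups in the trimethylsilyl member, and a benzene ring bearing a chlorine in the 4-chlorophenyl member. Everything else in the drawings is shared. Each azide is a chain of three nitrogens: N5 carries the group, N1 stands in the middle with a formal positive charge, and N4 stands at the end with a formal negative charge. The partner in both reactions is one alkene, with its double bond between C7 and C2. C7 holds two cyano groups and C2 is a methylene end.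

Two new bonds form in both reactions: N5-C7 and N4-C2. No bond breaks outright as drawn. N5-N1 drops to a single bond, C7-C2 drops to a single bond, and N1 and N4 are drawn double-bonded on both sides of the arrow.

The changed group is attached directly to N5, an atom that gains a bond. In the trimethylsilyl member, silicon is the atom bonded to N5. In the 4-chlorophenyl member, a ring carbon is, and the chlorine stands on the ring carbon opposite that one.

Each product is a ring of five atoms: N5, N1, N4, C2 and C7. C7 keeps both cyano groups, C2 is a ring methylene, and N5 keeps its group.

The energies at both levels rest on the geometries optimised at B3LYP-D3(BJ)/def2-SVP; the zero of both barriers is the separated molecules; two barriers that lie 1.0 kcal/mol or less apart count as too close to call; every barrier below is an electronic energy in the gas phase.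

At B3LYP-D3(BJ)/def2-SVP the barrier is 10.4 kcal/mol for the trimethylsilyl member and 10.6 kcal/mol for the 4-chlorophenyl member: 0.2 kcal/mol apart, and so too close to call.

The barriers at B3LYP-D3(BJ)/def2-TZVP are 15.3 kcal/mol for the trimethylsilyl member and 14.2 kcal/mol for the 4-chlorophenyl member, a gap of 1.1 kcal/mol with the 4-chlorophenyl member as the lower.

Set against B3LYP-D3(BJ)/def2-SVP, B3LYP-D3(BJ)/def2-TZVP moves the trimethylsilyl member's barrier by +4.9 kcal/mol and the 4-chlorophenyl member's by +3.6 kcal/mol; with its sign, as the 4-chlorophenyl member's barrier less the trimethylsilyl member's, the gap reads +0.2 kcal/mol and then -1.1 kcal/mol: a move of 1.3 kcal/mol.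

With 490 pairs of 505 reactions of this class counted, the sizes of the moves have these medians: 4.1 kcal/mol for a barrier, 0.5 kcal/mol for a gap; for eight of ten gaps the move is 1.0 kcal/mol or less; the order that is called at B3LYP-D3(BJ)/def2-SVP, in 278 pairs, stands at B3LYP-D3(BJ)/def2-TZVP in 234, is turned round in none and is too close to call in 44; this pair is one of those counted.

As for a further pair of this class, what the gap is at B3LYP-D3(BJ)/def2-SVP serves as the estimate at B3LYP-D3(BJ)/def2-TZVP, and 1.0 kcal/mol is what eight of ten keep within; against a gap's 0.5 kcal/mol, a barrier's own median move is 4.1 kcal/mol: twice as much or more; the 1.0 kcal/mol comes from the spread of the gaps' moves and holds nothing of the error of either level.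

Worked on this pair: a move of 1.3 kcal/mol, beyond the 1.0 kcal/mol that eight of ten keep; and an order that cannot be called at B3LYP-D3(BJ)/def2-SVP is called at B3LYP-D3(BJ)/def2-TZVP: the lower barrier is the 4-chlorophenyl member's.

How often such an estimate holds was counted on some computed cases of the class; for further cases it may hold less often.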